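The question is which bonds change in the step `COC(=O)[C:6]1=[C:3](c2ccc(Cl)cc2)[CH2:2][N:1]=[N:7][CH2:9]1>>COC(=O)[C:6]([C:3](c1ccc(Cl)cc1)=[CH2:2])=[CH2:9].[N:1]#[N:7]`, and what barrier the calculation gives for it. The ester group is bonded through its carbonyl carbon to C6, and the para-chlorophenyl group is bonded to C3; these two carbons are the ends of the ring's carbon-carbon double bond. Beside them stand the methylene carbons C2 and C9, each bearing two hydrogens and each joined to one nitrogen: C2 to N1, C9 to N7. The two nitrogens bear no substituent and are joined to one another by a double bond. The step drawn here, read from left to right, is a retro-Diels-Alder loss of dinitrogen from a 3,6-dihydropyridazine to a diene.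

The reactant `COC(=O)[C:6]1=[C:3](c2ccc(Cl)cc2)[CH2:2][N:1]=[N:7][CH2:9]1` is a six-membered ring of four carbons and two nitrogens, which run in the order N1, N7, C9, C6, C3, C2 around the ring. No atom in it carries a formal charge. Two bonds break: C2-N1 and C9-N7. These are the two ring bonds that tie the nitrogen pair to the carbon skeleton, and with both of them broken the ring is open. N1-N7 rises to a triple bond, and the pair leaves as dinitrogen, `N#N`. On the carbon side, C2-C3 rises to a double bond and C6-C9 rises to a double bond, while C3-C6 drops to a single bond. That gives `[CH2:9]=[C:6]([C:3](=[CH2:2])c1ccc(Cl)cc1)C(=O)OC`, an open-chain diene whose ends, C2 and C9, are now terminal methylene carbons, each with its two hydrogens.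

Counted from the reactant at its lowest located minimum: electronic energies, gas phase, geometries from B3LYP-D3(BJ)/def2-SVP throughout. Between M06-2X/def2-TZVP and ωB97M-V/def2-TZVP this step's barrier moves by +1.1 kcal/mol: from 11.7 kcal/mol to 12.8 kcal/mol. The 326 steps of its class computed alike show +1.1 kcal/mol in the median for that change, eight of ten between +0.9 kcal/mol and +1.5 kcal/mol: this step lies inside that span. For a next step of this class computed alike: add the class's median to the barrier at M06-2X/def2-TZVP and allow for 0.4 kcal/mol: so near the sum came to the barrier at ωB97M-V/def2-TZVP in eight of ten or more of these steps. For this step the sum is 12.8 kcal/mol and the barrier at ωB97M-V/def2-TZVP 12.8 kcal/mol: 0.0 kcal/mol apart, within the allowance.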